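In `[CH:5]#[N+:6][S-:1].COC(=O)[C:2]#[N:4]>>COC(=O)[c:2]1[s:1][n:6][cH:5][n:4]1`, the bonds that have to be made are C5-N4 and S1-C2. As drawn, from left to right, this step is a 1,3-dipolar cycloaddition of a nitrile sulfide to a cyano group. The nitrile sulfide `[CH:5]#[N+:6][S-:1]` is a chain of three heavy atoms, C5, N6 and S1, drawn with a positive formal charge on N6 and a negative one on S1; C5 carries one hydrogen. The other molecule, `COC(=O)[C:2]#[N:4]`, is a methyl ester whose carbonyl carbon bears the cyano group directly, with C2 as the cyano carbon and N4 as the cyano nitrogen. The product `COC(=O)[c:2]1[n:4][cH:5][n:6][s:1]1` is a five-membered ring of two carbons, two nitrogens and one sulfur, uncharged as drawn. No bond is drawn as breaking. C5-N6 and N4-C2 are triple bonds on the reactant side and ring bonds on the product side.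

In this class two molecules become one; for both reaction energies the reactant side's energy is taken off the product side's: a difference between the separate, relaxed molecules of the two sides; the level is B3LYP-D3(BJ)/def2-SVP in the gas phase, for geometries and harmonic frequencies too. In electronic energy the reaction energy is -60.5 kcal/mol, with zero-point energy -55.5 kcal/mol: this step's correction comes to +5.0 kcal/mol. Every vibration keeps some energy even at absolute zero, its zero-point energy; two molecules end as one, so free motion has turned into further vibrations, and the product side holds more zero-point energy. Across all classes, over 22,029 computed steps in which two molecules become one (none larger than 28 non-hydrogen atoms), the median of the corrections is +4.5 kcal/mol and four in five fall between +3.4 kcal/mol and +5.6 kcal/mol; a step of an unknown class can go by this: add 4.5 kcal/mol to its electronic reaction energy, give or take 1.1 kcal/mol. That margin comes from the classes counted, most of them cycloadditions, and holds less often outside them. In this one class 61 steps are counted: median correction +3.7 kcal/mol, four fifths of them between +3.4 kcal/mol and +4.9 kcal/mol; the step told here stands over that range. To estimate the reaction energy with zero-point energy of a further step of this class, add 3.7 kcal/mol to its electronic reaction energy and allow 1.2 kcal/mol, that range's farthest reach from its median; what the margin covers is the correction's spread, not the error of a reaction energy. Worked on this step, the rule by the count of molecules gives -56.0 kcal/mol; computed: -55.5 kcal/mol; 0.5 kcal/mol apart, inside the count's margin of 1.1 kcal/mol. With the class's median instead, -60.5 kcal/mol plus 3.7 kcal/mol makes -56.8 kcal/mol, 1.3 kcal/mol away from the computed -55.5 kcal/mol, outside the class's margin of 1.2 kcal/mol; of the two the rule by the count of molecules lands nearer.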